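Begin with what the forecaster could see, and what not. It had the structures, the bonds that change, the level, the medium and the question, as you have them now. It had no number of the calculation. Here is the step: `CC(=O)[C:9]#[N+:3][N-:8]C.CO[C:1](C)=[CH2:2]>>CO[C@:1]1(C)[C:9](C(C)=O)=[N:3][N:8](C)[CH2:2]1`. The step drawn here, read from left to right, is a 1,3-dipolar cycloaddition of a nitrile imine to an alkene. Partner A is `C[N-:8][N+:3]#[C:9]C(C)=O`, which bears N3, N8 and C9, and partner B is `[CH2:2]=[C:1](C)OC`, which bears C1 and C2.

Read the drawing with me. C9 carries the acetyl group and is bonded to N3, and N8 carries a methyl group. C1 carries a methyl and a methoxy group, and C2 is the methylene end. Two bonds form, C9-C1 and N8-C2, and a ring of five atoms closes: C1, C2, N8, N3 and C9.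

What would somebody make of this from the drawing alone? The forecaster reasoned that the acetyl group would lower the empty orbital of the dipole and that the methoxy group would raise the filled orbital of the alkene. It reasoned that the main interaction would be the alkene donating into the dipole. The forecaster argued that this donation should show most at C2. N8-C2 should be the shorter of the two forming bonds at the transition state, and C9-C1 should be the longer. The forecaster judged that the electronic matching of the two ends would be imperfect. It reasoned that making C1 a quaternary centre would add to the cost, and that bringing two molecules together would add a price of its own. The forecaster concluded that these costs should push the barrier up. Both forming bonds should still be long at the transition state, and the transition state should lie early.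

Now to the calculation. The path runs in one stage. How long are the forming bonds at the saddle point? The optimised structure has a C9-C1 distance of 2.45 Å at the transition state. The forecast of 2.42 Å for C9-C1 came out 0.03 Å too short, which counts as a hit. The other forming bond shows an N8-C2 distance of 2.32 Å. The forecast of 2.20 Å for N8-C2 came out 0.12 Å too short, which counts as a hit. For scale, the ring in the product has a C9-C1 distance of 1.54 Å at the product end of the path and an N8-C2 distance of 1.46 Å.

How far have the bonds come? You need one convention here: the charges are IAO charges and the bond orders are of Wiberg's kind, in the IAO basis, at B3LYP-D3(BJ)/def2-SVP. The saddle point carries a C9-C1 bond order of 0.21 at the transition state and an N8-C2 bond order of 0.24. Among the bonds of the two partners, the same structure shows a C9-N3 bond order of 1.93, a C1-C2 bond order of 1.56 and an N8-N3 bond order of 1.50. C9-C1 has covered 22% of the way to its product bond order, and N8-C2 has covered 24% of the way to its product bond order. The two forming bonds have made 23% of their change in bond order on average. The blind forecast that the transition state would be early holds: the saddle point is early. At the transition state, N8-C2 and C9-C1 are about equally far along. On charge, partner A has taken up 0.08 e of charge at the transition state, and partner B has given up 0.08 e of charge at the transition state.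

What does it cost to reach this structure? A word on the energies comes first: unless something else is named, an energy here is a free energy (low modes after Grimme, 1 M) at ωB97M-V/def2-TZVP on geometries from B3LYP-D3(BJ)/def2-SVP in the gas phase and a barrier is counted from the separated molecules. The saddle point carries an electronic distortion energy of partner A of 16.9 kcal/mol at B3LYP-D3(BJ)/def2-SVP in the gas phase, next to an electronic distortion energy of partner B of 10.4 kcal/mol at B3LYP-D3(BJ)/def2-SVP in the gas phase. Against these stands an electronic interaction energy of -17.9 kcal/mol between the two distorted partners at the transition state at B3LYP-D3(BJ)/def2-SVP in the gas phase. In that same kind of energy, the calculation has a barrier of 9.3 kcal/mol in electronic energy above the separated molecules at B3LYP-D3(BJ)/def2-SVP in the gas phase. Across the whole step, you find a reaction energy of -48.2 kcal/mol in free energy (low modes after Grimme, 1 M) between the separate, relaxed molecules of the two sides at ωB97M-V/def2-TZVP//B3LYP-D3(BJ)/def2-SVP in the gas phase.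

And the free-energy barrier? Level after level on the same structures (the saddle point and the minima on both sides, from B3LYP-D3(BJ)/def2-SVP), the barrier in free energy (low modes after Grimme, 1 M) above the separated molecules in the gas phase reads 22.0 kcal/mol at B3LYP-D3(BJ)/def2-SVP, 29.1 kcal/mol at B3LYP/6-31G(d), 25.7 kcal/mol at M06-2X/6-31G(d), 28.0 kcal/mol at ωB97X-D/6-311+G(d,p) and 28.7 kcal/mol at ωB97M-V/def2-TZVP. The blind forecast of 22.0 kcal/mol for the barrier in free energy (low modes after Grimme, 1 M) above the separated molecules at ωB97M-V/def2-TZVP//B3LYP-D3(BJ)/def2-SVP in the gas phase came out 6.7 kcal/mol too low.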